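`CC[N+:4](=[CH2:8])[O-:5].Clc1cccc([C:9]#[N:2])c1>>CC[N:4]1[CH2:8][N:2]=[C:9](c2cccc(Cl)c2)[O:5]1`

`C1CC1[N+:4](=[CH2:8])[O-:5].Clc1cccc([C:9]#[N:2])c1>>Clc1cccc([C:9]2=[N:2][CH2:8][N:4](C3CC3)[O:5]2)c1`

Read from left to right, both reactions drawn here are of one class: each is a 1,3-dipolar cycloaddition of a nitrone to a cyano group.

The single change between the two structures is the group on N4: the ethyl member carries an ethyl group there, the cyclopropyl member a cyclopropyl group. The ethyl group is an open chain of two carbon atoms; the cyclopropyl group is a three-membered carbon ring joined to N4 through one of its ring carbons. Everything else in the drawings is common to both reactions. In each nitrone, N4 bears a formal positive charge and O5 a formal negative charge; N4 is joined to the methylene carbon C8 by a double bond and to O5 by a single bond. The partner of both nitrones is a benzene ring carrying a cyano group, with C9 triple-bonded to N2, and a chlorine atom meta to that group. Two bonds form: C8-N2 and O5-C9. As drawn, no bond breaks. C8-N4 drops to a single bond, and N2-C9 stands as a double bond in the product. The varied group is attached to N4, which gains no new bond of its own: it stands next to C8 and O5, the two atoms of the nitrone that do. Each product is a neutral five-membered ring running O5, N4, C8, N2, C9 and back to O5, with the chlorophenyl ring on C9 and the ethyl or cyclopropyl group on N4.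

Which barrier is the lower is said only for gaps over 1.0 kcal/mol; the kind of energy and the level stay the same throughout: electronic energy, at B3LYP-D3(BJ)/def2-SVP; one set of geometries, from the gas phase, serves both media; the zero of both barriers is the separated molecules. In the gas phase, the ethyl member has a barrier of 7.4 kcal/mol and the cyclopropyl member one of 9.2 kcal/mol, a gap of 1.8 kcal/mol with the ethyl member as the lower. In a conductor-like polarizable continuum model of acetonitrile the barrier is 12.1 kcal/mol for the ethyl member and 13.6 kcal/mol for the cyclopropyl member; between the two lies a gap of 1.5 kcal/mol, the ethyl member being the lower. Between the gas phase and the conductor-like model of acetonitrile the two barriers move by +4.7 kcal/mol (the ethyl member) and +4.4 kcal/mol (the cyclopropyl member); with its sign, as the cyclopropyl member's barrier less the ethyl member's, the gap reads +1.8 kcal/mol and then +1.5 kcal/mol: a move of 0.3 kcal/mol. With 36 pairs of 31 reactions of this class counted, by size, the median move is 4.1 kcal/mol for a barrier and 1.1 kcal/mol for a gap, and eight gaps of ten move by 2.8 kcal/mol or less; of the 26 pairs whose gap is called in the gas phase, the order is kept in the conductor-like model of acetonitrile by 23, turned round by none and too close to call for 3; this pair is among those counted. As for a further pair of this class, the gap in the conductor-like model of acetonitrile is usually found within 2.8 kcal/mol of the gap in the gas phase; against a gap's 1.1 kcal/mol, a barrier's own median move is 4.1 kcal/mol: twice as much or more; these numbers are on the change of medium alone, not on how true the continuum model is. With 0.3 kcal/mol, the move of this pair's gap lies within the 2.8 kcal/mol that eight of ten keep; and the order stands: the lower barrier is the ethyl member's in the gas phase and in the conductor-like model of acetonitrile.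

How often such an estimate holds was counted on some computed cases of the class; for further cases it may hold less often.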